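`[CH3:5][OH:9].COC(=O)c1ccc(/[CH:1]=[N:3]/C)cc1>>[CH2:5]=[O:9].COC(=O)c1ccc([CH2:1][NH:3]C)cc1`

`[CH3:5][OH:9].COc1cccc(/[CH:1]=[N:3]/C)c1>>[CH2:5]=[O:9].COc1cccc([CH2:1][NH:3]C)c1`

The pair shown is made of two reactions of a single class: each time, from left to right as drawn, an uncatalysed transfer of two hydrogens from an alcohol to an imine.

Both the 4-(methoxycarbonyl)phenyl member and the 3-methoxyphenyl member have methanol on the left-hand side and formaldehyde on the right-hand side. Beside methanol, each left-hand side holds an imine: C1 carries one hydrogen and a substituted phenyl ring, and N3 carries a methyl group. Beside formaldehyde, each right-hand side holds the corresponding secondary amine. The right-hand side of each reaction has two bonds that the left-hand side has not, H5-C1 and H9-N3; H5-C5 and O9-H9, both in methanol, are gone. C1-N3 drops to a single bond, and C5-O9 rises to a double bond. The one group that is changed is the ring substituent: a methoxycarbonyl group in the 4-(methoxycarbonyl)phenyl member, a methoxy group in the 3-methoxyphenyl member. The methoxycarbonyl group stands on the ring carbon opposite the one bonded to C1, three ring bonds from it; the methoxy group stands two ring bonds from that carbon. On both sides of each reaction the group keeps this place: it stands on no atom whose bonds change and on no atom next to one, with ring atoms between it and C1.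

Reactants and products keep their gas-phase structures, and the solvent model is applied to these in a single-point calculation; the level B3LYP-D3(BJ)/def2-SVP and electronic energy are common to the four reaction energies; one definition serves both members: right-hand side less left-hand side, taken between the separate, relaxed molecules of the two sides; lower means further towards the negative; at 1.0 kcal/mol or less apart, two reaction energies are too close to call. The reaction energies in the gas phase are 2.6 kcal/mol (the 4-(methoxycarbonyl)phenyl member) and 3.5 kcal/mol (the 3-methoxyphenyl member), 0.9 kcal/mol from each other: no lower member is named. In a conductor-like polarizable continuum model of acetonitrile, 3.1 kcal/mol is computed as the reaction energy of the 4-(methoxycarbonyl)phenyl member, 4.3 kcal/mol as that of the 3-methoxyphenyl member, so that the 4-(methoxycarbonyl)phenyl member lies 1.2 kcal/mol lower. The 3-methoxyphenyl member's reaction energy less the 4-(methoxycarbonyl)phenyl member's equals the energy of an exchange on paper, in which the 3-methoxyphenyl member's reaction runs forwards and the 4-(methoxycarbonyl)phenyl member's backwards. Between the gas phase and the conductor-like model of acetonitrile the shifts in reaction energy are +0.5 kcal/mol for the 4-(methoxycarbonyl)phenyl member, +0.8 kcal/mol for the 3-methoxyphenyl member; with its sign, the difference is +0.9 kcal/mol before and +1.2 kcal/mol after the change, 0.3 kcal/mol apart. In this class, where 133 pairs of 123 reactions are counted, a pair's difference changes by a median of 0.5 kcal/mol, against 0.6 kcal/mol for a reaction energy alone, both as sizes; in eight pairs out of ten the change is 1.0 kcal/mol or less; a lower member is named in the gas phase in 91 pairs; in the conductor-like model of acetonitrile that member stays lower in 89, gives way in none, and the call is too close in 2; this pair is one of the pairs counted for the class. If a pair is a new one of this class, the difference in the gas phase is kept as the estimate in the conductor-like model of acetonitrile, with 1.0 kcal/mol either way covering eight cases out of ten; the ranking is kept in 89 of 91 ranked pairs; one reaction energy alone shifts by 0.6 kcal/mol in the median, more than the 0.5 kcal/mol of a difference but short of double; agreement between the two settings is counted; the accuracy of the continuum model is a separate matter. For this pair the rule is off by 0.3 kcal/mol, a miss within the 1.0 kcal/mol that covers eight pairs in ten; no ranking can be given in the gas phase; in the conductor-like model of acetonitrile the 4-(methoxycarbonyl)phenyl member is the lower.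

How often such an estimate holds was counted on some computed cases of the class; for further cases it may hold less often.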